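A: Two bonds break in `C1CC1C[C:7]1(CC2CC2)[N:8]=[N:3][CH2:1][S:5]1>>C1CC1C[C-:7](CC1CC1)[S+:5]=[CH2:1].[N:3]#[N:8]`: C1-N3 and N8-C7. No bond forms between atoms that start apart.

B: What does that leave of the five-membered ring?

A: The ring holds C1, N3, N8, C7 and S5. With C1-N3 and N8-C7 broken, N3 and N8 leave as one molecule of dinitrogen, and N3-N8 rises to a triple bond.

B: And the other fragment?

A: It keeps C1, S5 and C7 as a chain. C1 is a methylene end and C1-S5 rises to a double bond. S5 carries a formal positive charge. C7, with its two cyclopropylmethyl groups, carries a formal negative one.

B: As drawn, from left to right, this step is a loss of dinitrogen from a 2,5-dihydro-1,3,4-thiadiazole to a reactive thiocarbonyl ylide, which goes on to a thiirane in the Barton-Kellogg olefination.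

A: The saddle point and the minima on both sides were optimised at B3LYP-D3(BJ)/def2-SVP. The other levels are single points on those structures.

B: Then two questions are open. How high is the barrier at each level, and how far apart do the levels put it? Fix the terms of the count for me.

A: The level is B3LYP-D3(BJ)/def2-SVP in the gas phase, the energies are given in electronic energy and a barrier is counted from the reactant at its lowest located minimum, unless something else is named.

B: Start with the level that produced the structures. How high is the saddle point there?

A: The calculation gives a 30.1 kcal/mol barrier at B3LYP-D3(BJ)/def2-SVP in the gas phase, in electronic energy, above the reactant at its lowest located minimum.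

B: And the single point with M06-2X/6-311+G(d,p)?

A: That one yields a 33.1 kcal/mol barrier at M06-2X/6-311+G(d,p)//B3LYP-D3(BJ)/def2-SVP in the gas phase, in electronic energy, above the reactant at its lowest located minimum.

B: Next, ωB97X-D/6-311+G(d,p).

A: Here the step carries a 35.2 kcal/mol barrier at ωB97X-D/6-311+G(d,p)//B3LYP-D3(BJ)/def2-SVP in the gas phase, in electronic energy, above the reactant at its lowest located minimum.

B: Now the product end of the path. What separates the thiadiazole ring from the ylide and dinitrogen?

A: The structures' own level assigns the step a 15.2 kcal/mol reaction energy at B3LYP-D3(BJ)/def2-SVP in the gas phase, in electronic energy, between the separate, relaxed molecules of the two sides. The first single point returns a 14.2 kcal/mol reaction energy at M06-2X/6-311+G(d,p)//B3LYP-D3(BJ)/def2-SVP in the gas phase, in electronic energy, between the separate, relaxed molecules of the two sides. The second one returns a 15.5 kcal/mol reaction energy at ωB97X-D/6-311+G(d,p)//B3LYP-D3(BJ)/def2-SVP in the gas phase, in electronic energy, between the separate, relaxed molecules of the two sides.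

B: Back to the saddle point. Set each single-point barrier beside the barrier at the level of the structures, in the same order.

A: From B3LYP-D3(BJ)/def2-SVP to M06-2X/6-311+G(d,p)//B3LYP-D3(BJ)/def2-SVP the barrier, counted from the reactant at its lowest located minimum, rises by 3.0 kcal/mol; both barriers are in electronic energy in the gas phase.

B: And the remaining level?

A: From B3LYP-D3(BJ)/def2-SVP to ωB97X-D/6-311+G(d,p)//B3LYP-D3(BJ)/def2-SVP the barrier, counted from the reactant at its lowest located minimum, rises by 5.1 kcal/mol; both barriers are in electronic energy in the gas phase. Outside that comparison, ωB97M-V/def2-TZVP, which benchmarks usually find more accurate, gives this step a reaction energy of +9.2 kcal/mol on the same geometries.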